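In `C=[C:1](O)[CH:4](O)[C-:5]=[NH2+:6]>>C=[C:1](O)/[C:5]([NH2:6])=[CH:4]/O` the bond to be made is C1-C5 and the bond to be broken is C1-C4. A class here gathers steps in which the same bonds change; in this step a carbon-carbon bond forms, a carbon-carbon bond breaks, a carbon-carbon single bond becomes a double bond and a carbon-nitrogen double bond becomes a single bond; its fellow members are steps that start from one molecule, from a public data set, recomputed here. Of a structure only the changing bonds, and which of them have an atom in common, decide on membership; 10 non-hydrogen atoms is the largest member's size. The reactant is an open chain of four carbons ending in a nitrogen. A methylene end is double-bonded to C1, which bears a hydroxyl group and is single-bonded to C4. C4 bears a hydroxyl group and one hydrogen and is single-bonded to C5. C5 has a formal negative charge and no hydrogen, and it is double-bonded to N6, which has two hydrogens and a formal positive charge, leaving the molecule neutral overall. The unit that passes from C4 to C5 is C1 with its methylene end and its hydroxyl group. At the saddle point C1, C4 and C5 form a three-membered ring, and N6 lies outside it. C5-N6 drops to a single bond, and C5-C4 rises to a double bond. In the product, C5 bears C1 and an amino group, and both formal charges are gone. The new double bond is drawn with C1 and the hydroxyl group on C4 on opposite sides. Geometries from B3LYP-D3(BJ)/def2-SVP; on them electronic energies in the gas phase, barriers from the minimum at the reactant end of the path. Between B3LYP-D3(BJ)/def2-SVP and ωB97M-V/def2-TZVP this step's barrier moves by +3.8 kcal/mol: from 25.8 kcal/mol to 29.6 kcal/mol. Its class, 137 steps computed alike, has a median of +3.5 kcal/mol for that change, with eight of ten from +1.8 kcal/mol to +5.4 kcal/mol: this step lies inside that span. For a next step computed alike expect the barrier at ωB97M-V/def2-TZVP within 1.9 kcal/mol of its barrier at B3LYP-D3(BJ)/def2-SVP plus the class's median: eight of ten or more of the counted steps lay inside. Taken as it is, this step's barrier at B3LYP-D3(BJ)/def2-SVP misses the one at ωB97M-V/def2-TZVP by 3.8 kcal/mol; the class's median added gives a sum of 29.3 kcal/mol, 0.3 kcal/mol away: within the allowance. This step is one of the 137 steps counted.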